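Take the structures as drawn: `Fc1ccc([N:5]=[N+:3]=[N-:1])cc1.CCO[C:9](C)=[CH2:6]>>CCO[C@:9]1(C)[N:1]=[N:3][N:5](c2ccc(F)cc2)[CH2:6]1`. On the azide, N5 carries the fluorophenyl ring, N3 stands in the middle and N1 is the free terminal nitrogen. On the alkene, C9 bears an ethoxy group and a methyl group, while C6 is a bare methylene end. The step drawn here, read from left to right, is a 1,3-dipolar cycloaddition of an azide to an alkene. Two bonds form, N5-C6 and N1-C9, and C6-C9 drops to a single bond, as does N5-N3. The drawn product holds a five-membered ring of N1, N3, N5, C6 and C9, with C9 now quaternary.

The forecaster reasoned that the ethoxy group on C9 would push electron density onto C6, and that the fluorophenyl group would make N1 somewhat more electrophilic. To the forecaster the strongest frontier interaction was the one from C6 toward N1, which the drawn pairing would leave unused. It expected a barrier somewhat raised by this mismatch, and the methyl group on C9 should add a small further cost. The polarisation of the double bond should weigh against these costs. For the reaction energy, the forecaster reasoned that two new single bonds would replace the alkene's pi bond and one pi bond of the azide. It expected a strongly favourable balance tempered by the lost delocalisation of the azide and by the five-membered ring with its quaternary carbon.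

From here on, what follows is electronic energy at ωB97M-V/def2-TZVP on geometries from B3LYP-D3(BJ)/def2-SVP in the gas phase, with each barrier counted from the separated molecules, wherever nothing else is named. The calculation finds a barrier that comes to 24.8 kcal/mol in electronic energy above the separated molecules at ωB97M-V/def2-TZVP//B3LYP-D3(BJ)/def2-SVP in the gas phase. The blind forecast of 20.0 kcal/mol for the barrier in electronic energy above the separated molecules at ωB97M-V/def2-TZVP//B3LYP-D3(BJ)/def2-SVP in the gas phase came out 4.8 kcal/mol too low.

A second starting point is the complex of the two partners. From there the same saddle point has a barrier that comes to 31.6 kcal/mol in electronic energy above the complex of the two partners at ωB97M-V/def2-TZVP//B3LYP-D3(BJ)/def2-SVP in the gas phase. The geometry's own level gives the distance between the two zeros as well. Counted from the complex of the two partners the barrier in electronic energy at B3LYP-D3(BJ)/def2-SVP in the gas phase is 8.8 kcal/mol higher than counted from the separated molecules. The depth of the complex is no sharp number here: in a double-zeta basis close partners borrow each other's basis functions, and that lowers both the complex and the transition state by a few kcal/mol against the separated molecules.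

The next question is the level of theory, with the structures held fixed. Level after level on the same structures (the saddle point and the minima on both sides, from B3LYP-D3(BJ)/def2-SVP), the barrier in electronic energy above the separated molecules in the gas phase reads 18.6 kcal/mol at B3LYP-D3(BJ)/def2-SVP, 23.5 kcal/mol at M06-2X/6-311+G(d,p), 21.7 kcal/mol at M06-2X/6-31G(d), 27.5 kcal/mol at M06-2X/def2-TZVP and 24.8 kcal/mol at ωB97M-V/def2-TZVP. Each of these values can also be read as a shift from the level of the geometry. From B3LYP-D3(BJ)/def2-SVP to M06-2X/6-31G(d)//B3LYP-D3(BJ)/def2-SVP the barrier, counted from the separated molecules, rises by 3.1 kcal/mol; both barriers are in electronic energy in the gas phase. From B3LYP-D3(BJ)/def2-SVP to M06-2X/6-311+G(d,p)//B3LYP-D3(BJ)/def2-SVP the barrier, counted from the separated molecules, rises by 4.9 kcal/mol; both barriers are in electronic energy in the gas phase. From B3LYP-D3(BJ)/def2-SVP to M06-2X/def2-TZVP//B3LYP-D3(BJ)/def2-SVP the barrier, counted from the separated molecules, rises by 8.9 kcal/mol; both barriers are in electronic energy in the gas phase.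

Continuum solvent comes last. At B3LYP-D3(BJ)/def2-SVP, in electronic energy, a conductor-like polarizable continuum model of toluene in place of the gas phase moves the barrier, counted from the separated molecules, by 0.3 kcal/mol: the two values count as about the same. At B3LYP-D3(BJ)/def2-SVP, in electronic energy, the SMD (solvation model based on density) continuum model of toluene in place of the gas phase moves the barrier, counted from the separated molecules, by 0.9 kcal/mol: the two values count as about the same. At B3LYP-D3(BJ)/def2-SVP, in electronic energy, a conductor-like polarizable continuum model of acetonitrile in place of the gas phase moves the barrier, counted from the separated molecules, by 0.4 kcal/mol: the two values count as about the same.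

The step leads on to the triazoline ring. The path has a reaction energy that comes to -21.8 kcal/mol in electronic energy between the minima at the two ends of the path at ωB97M-V/def2-TZVP//B3LYP-D3(BJ)/def2-SVP in the gas phase. The same path shows a reaction energy that comes to -16.6 kcal/mol in electronic energy between the minima at the two ends of the path at B3LYP-D3(BJ)/def2-SVP in the gas phase. The two sides show a reaction energy that comes to -28.5 kcal/mol in electronic energy between the separate, relaxed molecules of the two sides at ωB97M-V/def2-TZVP//B3LYP-D3(BJ)/def2-SVP in the gas phase. The blind forecast of -29.0 kcal/mol for the reaction energy in electronic energy between the separate, relaxed molecules of the two sides at ωB97M-V/def2-TZVP//B3LYP-D3(BJ)/def2-SVP in the gas phase came out 0.5 kcal/mol too low, which counts as a hit.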